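Take `COC(=O)[C:6](/[CH:5]=[CH:4]\[CH:3]=[CH:9]\C)=[C:2]=O>>COC(=O)[C:6]1=[CH:5][CH:4]=[CH:3][C@@H:9](C)[C:2]1=O` and start with what sits on the atoms that react. C2 is the central carbon of a ketene, double-bonded to its oxygen on one side and to C6 on the other. C6 carries a methyl ester and the carbon chain that begins at C5. That chain is a diene, with one double bond between C5 and C4 and another between C3 and C9. C5, C4 and C3 each carry one hydrogen, and the end carbon C9 bears one hydrogen and a methyl group. The reactant is an open chain with no ring in it.

One bond forms: C2-C9 joins the ketene carbon to the methyl-bearing end of the diene. In the same step, C2-C6, C5-C4 and C3-C9 each drop to a single bond. C6-C5 and C4-C3 each rise to a double bond.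

The product has a new ring of six carbon atoms. In it C2 is a ketone carbon, and C9 is a saturated carbon with its hydrogen and methyl group, a stereocentre as drawn.

33 reactions that we have computed ourselves make up a card (a summary in numbers, counted over reactions of one class) of this reaction's class: each is, as drawn, a six-electron ring closure of a dienylketene to a cyclohexa-2,4-dienone; these reactions all start from a dienylketene with an (E) methyl group on the diene's end carbon and a group on the ketene's outer carbon. Energies are electronic energies at ωB97M-V/def2-TZVP//B3LYP-D3(BJ)/def2-SVP in the gas phase; a barrier counts from the minimum at the reactant end of the path. The card's median barrier is 8.9 kcal/mol, and eight of ten of its barriers lie between 4.7 kcal/mol and 10.9 kcal/mol. On its own members, one left out at a time, the card's estimate errs by 1.6 kcal/mol on the mean and stays within two kcal/mol for 67% of them. Made without this reaction, the estimate is 8.9 kcal/mol. The calculation on this reaction itself puts the barrier at 11.1 kcal/mol. That lies over the upper end of the span of the card's middle eight tenths. The estimate missed by 2.2 kcal/mol, too low; that is larger than the card's mean error of 1.6 kcal/mol. At the saddle point, for C2-C9 eight of ten of the card's reactions have 2.16 Å to 2.32 Å, the card estimates 2.23 Å, and the calculation gives 2.16 Å.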